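`C[C@@H:9](CC#N)[C:6](=O)[CH:7]=[N+:2]=[N-:4]`

The bond to be made, C9-C7, and the bonds to be broken, C9-C6 and C7-N2, can all be read from the labelled reaction `C[C@@H:9](CC#N)[C:6](=O)[CH:7]=[N+:2]=[N-:4]>>C[C@@H:9](CC#N)[CH:7]=[C:6]=O.[N:2]#[N:4]`. As drawn, from left to right, this step is a Wolff rearrangement. The reactant is a diazo ketone. Its carbonyl carbon C6 bears the oxygen, the diazo carbon C7 and the stereocentre C9. C7 carries one hydrogen and is drawn with a double bond to N2, which bears a formal positive charge. N2 is in turn drawn with a double bond to the terminal nitrogen N4, which bears a formal negative charge. Besides C6, the stereocentre C9 carries a hydrogen, a methyl group and a methylene group that ends in the cyano group. None of the bonds within these groups changes in the drawn step. C7-N2 breaks, which releases N2 and N4 as a separate molecule, and N2-N4 is drawn as a triple bond in that molecule, `N#N`. C9-C6 breaks and C9-C7 forms, so the carbon C9 changes its partner from C6 to C7. C6-C7, a single bond in the reactant, rises to a double bond. The organic product `C[C@H:9]([CH:7]=[C:6]=O)CC#N` is a ketene: C6 now bears two double bonds, one to the oxygen and one to C7, while C7 bears C9 and its hydrogen. The arrangement at C9 is drawn unchanged, with C7 in the place of C6, and neither product carries a formal charge. The geometries come from B3LYP-D3(BJ)/def2-SVP; the barriers, electronic energies in the gas phase, count from the reactant at its lowest located minimum. From M06-2X/def2-TZVP to ωB97M-V/def2-TZVP this step's barrier goes from 37.6 kcal/mol to 33.5 kcal/mol: by -4.1 kcal/mol. Its class, 97 steps computed alike, has a median of -4.0 kcal/mol for that change, with eight of ten from -4.3 kcal/mol to -3.7 kcal/mol: this step lies inside that span. The barrier at M06-2X/def2-TZVP with the class's median added came within 0.3 kcal/mol of the barrier at ωB97M-V/def2-TZVP in eight of ten or more of these steps: allow for as much on a next step of the class. Tried on this step: 33.6 kcal/mol expected, 33.5 kcal/mol found at ωB97M-V/def2-TZVP: off by 0.1 kcal/mol, inside the allowance.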